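`[H]/N=[CH:1]/[O:8]/[N:5]=[CH:3]\O`

Let us begin with what the board shows around the reacting atoms. C1 carries one hydrogen, a doubly bonded imine nitrogen with its own hydrogen, and O8. O8 links C1 to N5, and N5 is doubly bonded to C3. C3 carries one hydrogen and a hydroxyl group. The reaction as drawn is `[H]/N=[CH:1]/[O:8]/[N:5]=[CH:3]\O>>[H]/N=[CH:1]/[N+:5]([O-:8])=[CH:3]/O`. Reading the two sides, we see C1 move from O8 to N5: the C1-N5 bond forms and the C1-O8 bond breaks. The nitrogen-oxygen bond is drawn on both sides. On the right, N5 carries a formal positive charge and O8 a formal negative charge, and C3 keeps its hydroxyl group.

What should one expect from these structures alone? The forecaster pictured the lone pair on N5 attacking C1 with C1-O8 stretching and its electrons settling on O8. The forecaster reasoned that a shift of this sort across a nitrogen-oxygen single bond would cost more than a torsion or a tautomerization but less than a homolysis. The forecaster expected C1 to slide over without leaving and returning, and it reasoned that the two bonds would change together. It concluded that C1 should stand roughly equidistant from O8 and N5 at the saddle. That would make the transition state central between the two ends. It assumed no intermediate on the way, so the path should run in one stage.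

Now we turn to the calculation. Before we write an energy on the board, we fix our terms: unless something else is named, an energy here is an electronic energy at B3LYP-D3(BJ)/def2-SVP in the gas phase, and a barrier is counted from the minimum at the reactant end of the path. For the bonds we add a convention: bond orders are Wiberg bond orders in the IAO basis and charges are IAO charges.

We keep our eyes on C1 and its two contacts, N5 and O8. 2% into the stretch of the path in which the bonds change, the electronic energy at B3LYP-D3(BJ)/def2-SVP in the gas phase stands at 13.2 kcal/mol above the minimum at the reactant end of the path; C1-N5 is 2.14 Å long (bond order 0.03), C1-O8 is 1.39 Å long (0.94).

Where does the transition state lie? The transition state lies at 55% of the stretch of the path in which the bonds change. The blind forecast that the transition state would be central holds: judged by how far the bond changes have come, the transition state is central.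

Now the height of that saddle. The calculation gives a barrier of 53.8 kcal/mol in electronic energy above the minimum at the reactant end of the path at B3LYP-D3(BJ)/def2-SVP in the gas phase. Beside it we write a barrier of 54.7 kcal/mol in electronic energy above the minimum at the reactant end of the path at ωB97M-V/def2-TZVP//B3LYP-D3(BJ)/def2-SVP in the gas phase. The blind forecast of 38.0 kcal/mol for the barrier in electronic energy above the minimum at the reactant end of the path at B3LYP-D3(BJ)/def2-SVP in the gas phase lies 15.8 kcal/mol under the calculated value.

Do the two bonds change at once or one after the other? C1-N5 reaches half of its change at 49% of the stretch of the path in which the bonds change, and C1-O8 reaches half of its change at 52% of that stretch. The blind forecast that the two bonds would change together along the path is left without a verdict here.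

Next we sketch the shape of the whole path. The forecast that the path would run in one stage holds: the path runs in one stage.

Past the saddle we return to C1, N5 and O8. 98% into the stretch of the path in which the bonds change, the electronic energy at B3LYP-D3(BJ)/def2-SVP in the gas phase stands at 25.4 kcal/mol above the minimum at the reactant end of the path; C1-N5 is 1.44 Å long (bond order 0.93), C1-O8 is 2.17 Å long (0.07). The point at 98% of that stretch is not the path's end: its energy stands 16.4 kcal/mol above the minimum at the product end of the path. On the board we close with a 9.0 kcal/mol reaction energy in electronic energy between the minima at the two ends of the path at B3LYP-D3(BJ)/def2-SVP in the gas phase.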